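`CC(=O)C[N:2]1CCCC1.[CH3:5][Br:4]`

Start with what you can read off the drawing. The amine holds a five-membered ring. Its nitrogen, N2, has three carbon neighbours: two ring carbons and a methylene group, and that methylene group stands between N2 and a ketone carbonyl. The partner is small: C5 is a methyl carbon that carries three hydrogens and Br4. Here is the reaction as drawn: `CC(=O)C[N:2]1CCCC1.[CH3:5][Br:4]>>CC(=O)C[N+:2]1([CH3:5])CCCC1.[Br-:4]`. As drawn, from left to right, this step is a Menshutkin reaction (an amine with an alkyl halide).

Which bonds must change? N2-C5 forms and C5-Br4 breaks. On the right of the arrow, N2 has four carbon neighbours and a formal positive charge, and Br4 stands alone as bromide.

What would you guess from these structures alone? The forecaster reasoned that N2 would attack C5 from the back side and that Br4 would leave in the same event. It reasoned that a single transition state should carry the whole change, with no intermediate and no hidden second stage. The forecaster thought that the pull of the ketone would make N2 a slightly weaker nucleophile. The barrier should then be a little higher than for a simple trialkylamine. It judged that N2-C5 would change slightly ahead of C5-Br4. It thought that partial bonding to N2 should come before the long, soft carbon-bromine bond had stretched much. The forecaster pictured the transition state as central.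

Now you can turn to the calculation. Energies are given in electronic energy at B3LYP-D3(BJ)/ma-def2-SVP (with p functions on hydrogen) in a conductor-like polarizable continuum model of acetonitrile, unless something else is named, and a barrier is counted from the complex of the two partners; the geometries were optimised in that medium too. By bond order is meant the Wiberg bond order in the IAO basis, by charge the IAO charge.

Where does the transition state lie? The transition state comes at 37% of the stretch of the path in which the bonds change. Stay with N2, C5 and Br4 at that point. 37% into the stretch of the path in which the bonds change, the electronic energy at B3LYP-D3(BJ)/ma-def2-SVP (with p functions on hydrogen) in a conductor-like polarizable continuum model of acetonitrile stands at 7.3 kcal/mol above the complex of the two partners; N2-C5 is 2.22 Å long (bond order 0.31), C5-Br4 is 2.34 Å long (0.59). Next, its position. The blind forecast that the transition state would be central does not hold: the two forming and breaking bonds have made 35% of their change in bond order at the transition state, on average: by that measure (under 40% early, over 60% late) it is early; where it lies on the way, in per cent of the stretch, is another measure.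

How high is the climb? The calculation gives a barrier of 11.4 kcal/mol in electronic energy above the complex of the two partners at ωB97M-V/def2-TZVP//B3LYP-D3(BJ)/ma-def2-SVP (with p functions on hydrogen) in a conductor-like polarizable continuum model of acetonitrile. Beside it stands a barrier of 7.3 kcal/mol in electronic energy above the complex of the two partners at B3LYP-D3(BJ)/ma-def2-SVP (with p functions on hydrogen) in a conductor-like polarizable continuum model of acetonitrile. The blind forecast of 22.0 kcal/mol for the barrier in electronic energy above the complex of the two partners at B3LYP-D3(BJ)/ma-def2-SVP (with p functions on hydrogen) in a conductor-like polarizable continuum model of acetonitrile came out 14.7 kcal/mol too high.

Do the two bonds change together or one after the other? N2-C5 reaches half of its change at 52% of the stretch of the path in which the bonds change, and C5-Br4 reaches half of its change at 45% of that stretch. The blind forecast that N2-C5 would change before C5-Br4 along the path has the numbers leaning against it: they put C5-Br4 ahead, though not by enough on every measure for a firm call. As for the shape of the path, the forecast that the path would run in one stage holds: the path runs in one stage.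

Now take N2, C5 and Br4 once more. 96% into the stretch of the path in which the bonds change, the electronic energy at B3LYP-D3(BJ)/ma-def2-SVP (with p functions on hydrogen) in a conductor-like polarizable continuum model of acetonitrile stands at 18.0 kcal/mol below the complex of the two partners; N2-C5 is 1.60 Å long (bond order 0.87), C5-Br4 is 2.85 Å long (0.06). At 96% of that stretch the path is not yet at its end: the energy there lies 8.5 kcal/mol above the minimum at the product end of the path. The step as a whole carries a reaction energy in electronic energy between the minima at the two ends of the path at B3LYP-D3(BJ)/ma-def2-SVP (with p functions on hydrogen) in a conductor-like polarizable continuum model of acetonitrile that comes to -26.5 kcal/mol.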